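How far along its path does the saddle point of the step drawn below lie, and where does that stand among steps of its class?

Start at the reactant end of the path, before any bond has started to change. The reaction as drawn is `C[SiH:3](C)[C@@H:6]1[CH:9]=[CH:8][CH:4]=[C:1]1Br>>C[SiH:3](C)[C@:1]1(Br)[CH:6]=[CH:9][CH:8]=[CH:4]1`. The step drawn here, read from left to right, is a [1,5]-sigmatropic shift of a silyl group around a cyclopentadiene ring.

The reactant is a five-membered carbon ring with a silicon substituent and a bromine substituent on neighbouring ring carbons. Going round the ring, the atoms are C6, C9, C8, C4 and C1, and C1 closes back onto C6. C6 is the one saturated ring carbon: it carries one hydrogen and, through Si3, the silyl group. Si3 itself carries two methyl groups and one hydrogen. C1 is a doubly bonded ring carbon and carries the bromine atom. C4, C8 and C9 each carry one hydrogen. The ring holds two double bonds, one between C1 and C4 and one between C8 and C9, and a single bond joins C4 to C8.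

At the start, then, the silicon atom stands on C6, and its destination, C1, is the ring neighbour of C6 that bears the bromine atom. The other ring neighbour of C6 is C9, which bears only hydrogen.

What has to change can be read off the two ends. Si3-C1 forms and Si3-C6 breaks. The silyl group keeps its two methyl groups and its hydrogen on the way across. The ring bonds change in the same step: C6-C9 rises to a double bond, C4-C8 rises to a double bond, C1-C4 drops to a single bond and C8-C9 drops to a single bond. No hydrogen moves, and the ring stays five-membered, with the same five carbons.

At the product end C1 is the saturated ring carbon. It carries the bromine atom and the silyl group, and it has no hydrogen. C6 has become a doubly bonded ring carbon that keeps its one hydrogen. The bromine atom stays on C1 throughout, and the step ends with silicon and bromine on one ring carbon, where it began with them on neighbouring ring carbons.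

A bond's progress is the share made of its change in Wiberg bond order from end to end of the path; the energies, electronic, in the gas phase, at B3LYP-D3(BJ)/def2-SVP, count from the minimum at the reactant end of the path. This step's barrier is 16.7 kcal/mol and its reaction energy +1.3 kcal/mol. The saddle point in numbers: Si3-C1 2.23 Å (bond order 0.36) and Si3-C6 2.20 Å (bond order 0.39). There the two forming and breaking bonds have come 48% of their way on the mean; in its class, 152 steps computed alike, the median is 51% and eight of ten lie between 49% and 54%: this step lies at the lower edge of that span, within a point of its end. Of these steps the half with a reaction energy of +1.4 kcal/mol or under has its saddle points at a median of 50%, the other half at 52%: in this class the bonds have come less far at the saddle points of the steps with the lower reaction energies; this step is of the half with the lower reaction energies. Its class beside two others computed alike, in the order of their median reaction energies; each gives that median and the median of how far the bonds have come at the saddle points: an allylboration of an aldehyde, 67 steps: -36.4 kcal/mol, 38%; a propargyl Claisen-type [3,3]-sigmatropic rearrangement to an allene, 120 steps: -24.9 kcal/mol, 38%; this step's class, 152 steps: +1.4 kcal/mol, 51%. Eight of ten or more of the steps of this step's class keep within 3 points of its median; allow for as much on a next step of the class; less far the lower that next step's reaction energy.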